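Both reactions start from the same molecule, `CC[O:3][C:4]CC(F)F`, in which the divalent carbon C4 bears the ethoxy oxygen O3 and a difluoroethyl chain. Both also make the same connections at that carbon. The ethyl member is drawn as `CC[O:3][C:4]CC(F)F.CC[SiH3:1]>>CC[O:3][C@@H:4](CC(F)F)[SiH2:1]CC`, and the cyclopropyl member carries the same labels: C4-Si1 forms, C4-H1 forms and Si1-H1 breaks, all in the same step. H1 thus starts on Si1 and ends on C4.

One thing differs, the silane partner, which is `CC[SiH3:1]` in one reaction and `[SiH3:1]C1CC1` in the other. The varied group stands directly on Si1, an atom at which one bond forms and another breaks. It is therefore a substituent on a reacting atom, not on a neighbouring or remote one. Two questions are open at this point. What does this exchange on Si1 do to the barrier? And how do the three bonds stand relative to one another at each transition state?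

For the energies discussed here, energies are given in electronic energy at ωB97M-V/def2-TZVP//B3LYP-D3(BJ)/def2-SVP in the gas phase and a barrier is counted from the separated molecules, unless something else is named. In the calculation, going from the ethyl member to the cyclopropyl member lowers the barrier in electronic energy above the separated molecules at ωB97M-V/def2-TZVP//B3LYP-D3(BJ)/def2-SVP in the gas phase by 1.1 kcal/mol, from 0.1 kcal/mol to -1.0 kcal/mol.

The two saddle points come next. Throughout, the bond orders are of Wiberg's kind, in the IAO basis and the charges are IAO charges, at B3LYP-D3(BJ)/def2-SVP. As for their place on the path, the transition state is early in both members.

The group sits on Si1, and the new bond at that atom is the one to examine. How far has C4-Si1 come against the other bond at carbon, C4-H1? In the ethyl case, at the transition state of the ethyl member, C4-Si1 is further along than C4-H1. For the other silane, at the transition state of the cyclopropyl member, C4-H1 is less advanced than C4-Si1. And how does it stand against Si1-H1, the bond that breaks at the same silicon? Here the calculation finds that C4-Si1 is further along than Si1-H1 at the transition state of the ethyl member, and at the transition state of the cyclopropyl member, Si1-H1 is less advanced than C4-Si1. That leaves the two bonds to the migrating hydrogen H1. For the ethyl silane, at the transition state of the ethyl member, Si1-H1 and C4-H1 are about equally far along. For the cyclopropyl silane, at the transition state of the cyclopropyl member, Si1-H1 and C4-H1 are about equally far along.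

Now the two members side by side: the two members are about the same in the share of its change in bond order that C4-Si1 has made, the share of its change in bond order that C4-H1 has made, the share of its change in bond order that Si1-H1 has made, the charge on C4, the charge on Si1 and the charge on H1, all at the transition state.

Where does each step end? In the calculation, the reaction energy in electronic energy between the separate, relaxed molecules of the two sides at ωB97M-V/def2-TZVP//B3LYP-D3(BJ)/def2-SVP in the gas phase for the ethyl member, -71.4 kcal/mol, and that for the cyclopropyl member, -72.0 kcal/mol, are about the same.

A second pair of barriers comes from the level of the geometries: the barrier in electronic energy above the separated molecules at B3LYP-D3(BJ)/def2-SVP in the gas phase for the ethyl member, -2.3 kcal/mol, is higher than that for the cyclopropyl member, -3.4 kcal/mol.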